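An azide group on a pyridine ring stands right beside the ring nitrogen, and these two parts of the molecule are the reacting ones in `CC(C)(C)Oc1cc[c:1]([N:4]=[N+:9]=[N-:5])[n:8]c1>>CC(C)(C)Oc1cc[c:1]2[n:4][n:9][n:5][n:8]2c1`.

The step drawn here, read from left to right, is an azide-tetrazole ring closure.

What is the reactant? It is a pyridine with two substituents. The ring nitrogen N8 carries no substituent and has C1 as one of its two ring neighbours. C1 bears the azide group through N4. A tert-butoxy group stands on the ring carbon para to C1, and none of the labelled atoms carries it.

How is the azide group drawn? Its three nitrogens form an open chain that runs from N4 through N9 to N5. N9 has a formal positive charge and N5 a formal negative charge. The end atom N5 is bonded to N9 alone, and N9-N5 is drawn as a double bond. C1-N4 is drawn as a single bond.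

Which atoms can join? C1 links N4 to N8, so the chain N5, N9, N4, C1, N8 has five atoms, and a bond between its two ends closes a ring.

Which bonds change as drawn? N8-N5 is the one new bond, and no bond breaks. C1-N4 and N9-N5 remain in place and become bonds of the new ring.

What is new in the product? It has a five-membered ring of four nitrogens and one carbon, made up of C1, N4, N9, N5 and N8. This ring shares C1 and N8 with the six-membered ring. N5 now bears N9 and N8, N8 has three ring bonds, and the whole product is drawn neutral.

The geometries come from B3LYP-D3(BJ)/def2-SVP; the barriers, electronic energies in the gas phase, count from the reactant at its lowest located minimum.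

This step's barrier is 22.0 kcal/mol at B3LYP/def2-SVP and 21.8 kcal/mol at B3LYP-D3(BJ)/def2-SVP: it moves by -0.2 kcal/mol.

The 355 steps of its class computed alike show -0.6 kcal/mol in the median for that change, eight of ten between -1.0 kcal/mol and -0.5 kcal/mol: this step lies over the upper end of that span.

For a next step of this class computed alike: add the class's median to the barrier at B3LYP/def2-SVP and allow for 0.4 kcal/mol: so near the sum came to the barrier at B3LYP-D3(BJ)/def2-SVP in eight of ten or more of these steps.

Tried on this step: 21.4 kcal/mol expected, 21.8 kcal/mol found at B3LYP-D3(BJ)/def2-SVP: off by 0.4 kcal/mol, inside the allowance.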